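Which bonds have to be made, and which broken, in `C/[N+:3]([CH2-:9])=[CH:2]\C#N.C[Si](C)(C)[C:7]#[CH:6]>>C[Si](C)(C)[C:7]1=[CH:6][CH2:9][N:3](C)[C@@H:2]1C#N`? The step drawn here, read from left to right, is a 1,3-dipolar cycloaddition of an azomethine ylide to an alkyne. You have two bonds to make, C2-C7 and C9-C6, and neither partner has a bond marked to break outright: C7-C6 drops to a double bond, and C2-N3 to a single bond.

Now take the partners in turn. What is the ylide `C/[N+:3]([CH2-:9])=[CH:2]\C#N`? Its centre is N3, which carries the formal plus charge and a methyl group. N3 is doubly bonded to C2 and singly bonded to C9. C9 is a methylene end with the formal minus charge. C2 carries one hydrogen and a cyano group, and as drawn that cyano group stands cis to the methyl group on N3. So you have two carbon ends, C2 and C9, with N3 between them.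

And the alkyne `C[Si](C)(C)[C:7]#[CH:6]`? It is a terminal alkyne: C7 carries the trimethylsilyl group, C6 carries one hydrogen, and a triple bond joins them.

Which end meets which? Read it off the labels: C7, with its trimethylsilyl group, joins C2, the carbon with the cyano group, and C6 joins the methylene carbon C9.

What is new in `C[Si](C)(C)[C:7]1=[CH:6][CH2:9][N:3](C)[C@@H:2]1C#N`? A five-membered ring of N3, C2, C7, C6 and C9, and the formal charges have vanished. N3 is now a neutral amine nitrogen with its methyl group. C2 bears its hydrogen and cyano group and is drawn as a stereocentre, C7 and C6 are the alkene carbons of the ring, and C9 bears two hydrogens.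

The geometries come from B3LYP-D3(BJ)/def2-SVP; the barriers, electronic energies in the gas phase, count from the complex of the two partners. Counted from the separated molecules this step's barrier at B3LYP-D3(BJ)/def2-SVP is negative, -3.9 kcal/mol: the two first bind to a complex 8.5 kcal/mol below them, and the saddle point still lies below where they started; so the barriers here count from that complex. The depth of the complex is no sharp number here: in a double-zeta basis close partners borrow each other's basis functions, and that lowers both the complex and the transition state by a few kcal/mol against the separated molecules. From B3LYP-D3(BJ)/def2-SVP to ωB97M-V/def2-TZVP this step's barrier goes from 4.6 kcal/mol to 6.1 kcal/mol: by +1.5 kcal/mol. Its class, 137 steps computed alike, has a median of +1.1 kcal/mol for that change, with eight of ten from 0.0 kcal/mol to +1.7 kcal/mol: this step lies inside that span. The barrier at B3LYP-D3(BJ)/def2-SVP with the class's median added came within 1.1 kcal/mol of the barrier at ωB97M-V/def2-TZVP in eight of ten or more of these steps: allow for as much on a next step of the class. For this step too the sum came within the allowance: 5.7 kcal/mol, 0.4 kcal/mol from its barrier at ωB97M-V/def2-TZVP; with nothing added the two barriers lie 1.5 kcal/mol apart; this step is itself among the 137 steps counted.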